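In `O=[C:7]=[CH2:9].C[C:6]#[C:1]C(F)F>>C[C:6]1=[C:1](C(F)F)[CH2:9][C:7]1=O` the alkyne carbon C1 carries a difluoromethyl group and its neighbour C6 a methyl group. In the second alkyne, `CS[C:1]#[C:6]C`, the methyl group stays on C6 and a methylthio group takes the place of the difluoromethyl group on C1. Nothing else differs between the two reactions: the partner in both is ketene, `[CH2:9]=[C:7]=O`. Each drawn product has a four-membered ring with a ketone, here `C[C:6]1=[C:1](C(F)F)[CH2:9][C:7]1=O`. C9-C1 forms and C7-C6 forms, so the changed group sits directly on an atom that gains a bond.

The forecaster reasoned that the central ketene carbon C7 would bond to C6 first and that positive character would build at C1. It reasoned that the group on C1 would decide the barrier through its ability to carry that charge. The forecaster expected the methylthio group to push density from a sulfur lone pair into the triple bond and to stabilise the charge at C1. The forecaster expected the difluoromethyl group to pull density from the triple bond and to destabilise that charge. It concluded that the methylthio member should have the lower barrier and that the gap between the two members should be large.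

What follows is electronic energy at ωB97M-V/def2-TZVP on geometries from B3LYP-D3(BJ)/def2-SVP in the gas phase wherever nothing else is named, with each barrier counted from the complex of the two partners. On the direction of the effect, the blind forecast that the methylthio member would have the lower barrier holds: the barrier in electronic energy above the complex of the two partners at ωB97M-V/def2-TZVP//B3LYP-D3(BJ)/def2-SVP in the gas phase for the methylthio member, 27.9 kcal/mol, is lower than that for the difluoromethyl member, 34.6 kcal/mol. The blind forecast of 9.0 kcal/mol for the gap by which the methylthio member would lie below the other, both barriers taken in electronic energy above the complex of the two partners at ωB97M-V/def2-TZVP//B3LYP-D3(BJ)/def2-SVP in the gas phase, came out 2.3 kcal/mol too large. In the calculation, the barrier in electronic energy above the complex of the two partners at ωB97M-V/def2-TZVP//B3LYP-D3(BJ)/def2-SVP in the gas phase of the difluoromethyl member lies 6.7 kcal/mol above that of the methylthio member.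

The varied group sits on C1. The new bond at that carbon is C9-C1. C9-C1 at the transition state of the difluoromethyl member, 2.46 Å, is shorter than that bond at the transition state of the methylthio member, 2.63 Å. The other new bond joins C7 to C6, and there C7-C6 at the transition state of the difluoromethyl member, 1.73 Å, is longer than that bond at the transition state of the methylthio member, 1.58 Å. Bond orders are Wiberg bond orders in the IAO basis, at B3LYP-D3(BJ)/def2-SVP. Within each member, C7-C6 is further along than C9-C1 at the transition state of the methylthio member, and at the transition state of the difluoromethyl member, C9-C1 is less advanced than C7-C6. Read across the pair, the mean share of their change in bond order that the two forming bonds have made at the transition state of the difluoromethyl member, 42%, is smaller than that at the transition state of the methylthio member, 51%. As for how evenly the two bonds change, the synchronicity at the transition state of the methylthio member, 0.51, is smaller than that at the transition state of the difluoromethyl member, 0.63. The transition state is central in both members. At the end of the path, the reaction energy in electronic energy between the minima at the two ends of the path at ωB97M-V/def2-TZVP//B3LYP-D3(BJ)/def2-SVP in the gas phase for the methylthio member, -37.9 kcal/mol, is lower than that for the difluoromethyl member, -36.5 kcal/mol.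

For comparison, the methylthio member has a 21.4 kcal/mol barrier in electronic energy above the complex of the two partners at B3LYP-D3(BJ)/def2-SVP in the gas phase for the methylthio member. The difluoromethyl member has a 30.9 kcal/mol barrier in electronic energy above the complex of the two partners at B3LYP-D3(BJ)/def2-SVP in the gas phase for the difluoromethyl member.

Does the C9-C1 distance at the transition state go along with the barrier in this pair? In this pair the lower barrier in electronic energy above the complex of the two partners at ωB97M-V/def2-TZVP//B3LYP-D3(BJ)/def2-SVP in the gas phase goes with the longer C9-C1 distance at the transition state.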